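`C[C:5]1=[CH:8][CH2:9][S:3](=O)(=O)[CH2:2][CH:6]=[C:4]1c1ccccn1`

C9-S3 and C2-S3 are the bonds to look at in `C[C:5]1=[CH:8][CH2:9][S:3](=O)(=O)[CH2:2][CH:6]=[C:4]1c1ccccn1>>C/[C:5]([CH:8]=[CH2:9])=[C:4](\c1ccccn1)[CH:6]=[CH2:2].O=[S:3]=O`. The step drawn here, read from left to right, is a cheletropic loss of sulfur dioxide from a 2,7-dihydrothiepine 1,1-dioxide to a hexa-1,3,5-triene whose middle double bond is cis along the chain. In the triene that forms, the chain runs cis through the middle double bond, so the two other groups on that bond, one of them a methyl group, stand cis to each other; whether the bond is labelled E or Z depends only on the priority ranks of its groups.

What is the molecule on the left? It is a seven-membered ring with one sulfur atom in it, S3, which carries two oxygen atoms as a sulfone. The methylene carbons C9 and C2 are the two ring atoms bonded to S3. The ring holds two carbon-carbon double bonds, C8-C5 and C4-C6, and the single bond C5-C4 links them.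

What stands on the right? There are two separate molecules. One is sulfur dioxide, in which S3 keeps its two oxygen atoms and has no bond to carbon. The other is an open chain of six carbon atoms, running C2, C6, C4, C5, C8, C9, with three double bonds.

Which bonds are gone, and which are new? C9-S3 breaks, and C2-S3 breaks in the same step. No two atoms that were apart in the ring become bonded. The new double bonds lie along the existing carbon skeleton: C9-C8 rises to a double bond, C5-C4 rises to a double bond, and C6-C2 rises to a double bond. C8-C5 drops to a single bond, and C4-C6 drops to a single bond. C9 and C2 become the two methylene ends of the chain.

What sits on the reacting carbons besides hydrogen? C5 carries a methyl group. C4 carries a pyridyl group, attached through the carbon next to the pyridine nitrogen.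

A reaction energy here is the product side's energy less the reactant side's, taken between the separate, relaxed molecules of the two sides; geometries, harmonic frequencies and energies are all computed at B3LYP-D3(BJ)/def2-SVP in the gas phase; throughout this class one molecule becomes two; each species counts as an ideal gas at 1 atm, 298.15 K. The electronic reaction energy of this step, 18.4 kcal/mol, becomes 0.1 kcal/mol in free energy: the correction amounts to -18.3 kcal/mol. -15.5 kcal/mol is the entropy term by itself: splitting one molecule into two trades vibration for translation and rotation; zero-point energy and thermal enthalpy make up the other -2.8 kcal/mol of the correction. Over 8,144 computed steps of every class in which one molecule becomes two (up to 24 non-hydrogen atoms), the middle one of the corrections is -15.1 kcal/mol; four in five stay between -17.1 kcal/mol and -13.3 kcal/mol; without a class to go by, the estimate is the electronic reaction energy less 15.1 kcal/mol, give or take 2.0 kcal/mol. That margin comes from the steps counted, most of which lose a small molecule, and does not hold for every class: many steps that split a molecule take off about 18 kcal/mol. -18.0 kcal/mol is the median correction of 137 counted steps of this one class; four in five of them lie from -18.7 kcal/mol to -17.6 kcal/mol; this step lies inside that range. Knowing the class sharpens the estimate: take 18.0 kcal/mol off the electronic reaction energy of a further step to reach the one in free energy, margin 0.7 kcal/mol, that range's farthest reach from its median; a margin here is on the correction alone, not on the reaction energy's own accuracy. This step by the coarser rule: 3.3 kcal/mol, against 0.1 kcal/mol from the calculation, a gap of 3.2 kcal/mol, outside that rule's margin of 2.0 kcal/mol. Worked with the class's median, 18.4 kcal/mol less 18.0 kcal/mol comes to 0.4 kcal/mol, 0.3 kcal/mol from the computed 0.1 kcal/mol, inside the class's margin of 0.7 kcal/mol; of the two the class's rule lands nearer. On the same geometries the more reliable ωB97M-V/def2-TZVP gives this step an electronic reaction energy of +25.6 kcal/mol.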